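`COC[C:1](COC)=[S+:4][O-:7].FC(F)(F)[C:9]#[CH:3]`

Two bonds must form whichever way the molecules meet: C1 of `COC[C:1](COC)=[S+:4][O-:7]` has to bond to one carbon of the alkyne `FC(F)(F)[C:9]#[CH:3]`, and O7 has to bond to the other. In both cases C1-S4 drops to a single bond and C9-C3 drops to a double bond. The drawn products each contain one ring of five atoms: C1, S4, O7 and the two alkyne carbons.

The two alkyne carbons differ. C9 carries the trifluoromethyl group and C3 carries a hydrogen, and that difference opens a fork. It lies in which alkyne carbon meets C1 and which meets O7. On the substituted carbon at carbon path, C1-C9 and O7-C3 are the new bonds: C1 joins the carbon that bears the trifluoromethyl group, and the product is `COC[C:1]1(COC)[S:4][O:7][CH:3]=[C:9]1C(F)(F)F`. On the substituted carbon at oxygen path, C1-C3 and O7-C9 are the new bonds: the carbon that bears the trifluoromethyl group ends up joined to O7, and the product is `COCC1(COC)C=C(C(F)(F)F)OS1`.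

Three matters are open. How long are the forming bonds at each transition state? How high is each barrier? And once the two transition states stand side by side, what sets them apart?

Take the path through C1-C9 and O7-C3. The reacting atoms form a ring of five atoms at its saddle point, which shows C1-C9 at 2.40 Å and O7-C3 at 2.01 Å at the transition state of the substituted carbon at carbon path. The second path also passes through a ring of five reacting atoms, and there the optimised structure has C1-C3 at 2.24 Å and O7-C9 at 2.15 Å at the transition state of the substituted carbon at oxygen path. The lengths describe geometry alone; the height of each saddle point is a separate question.

For the energies that come next, the level is ωB97M-V/def2-TZVP//B3LYP-D3(BJ)/def2-SVP in the gas phase and the energies are given in electronic energy, unless something else is named; a barrier is counted from the separated molecules. Both paths start from the same two molecules. From the substituted carbon at carbon path to the substituted carbon at oxygen path the barrier in electronic energy above the separated molecules at ωB97M-V/def2-TZVP//B3LYP-D3(BJ)/def2-SVP in the gas phase goes up by 2.1 kcal/mol, from 16.0 kcal/mol to 18.1 kcal/mol. On these two barriers, the substituted carbon at carbon path is favoured over the substituted carbon at oxygen path, of the paths computed. For the complete change from the two molecules to each ring, the reaction energy in electronic energy between the separate, relaxed molecules of the two sides at ωB97M-V/def2-TZVP//B3LYP-D3(BJ)/def2-SVP in the gas phase on the substituted carbon at carbon path, -61.3 kcal/mol, is lower than that on the substituted carbon at oxygen path, -59.0 kcal/mol.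

What of the transition states themselves? Progress along a bond needs a yardstick, and here bond orders are Wiberg bond orders in the IAO basis, at B3LYP-D3(BJ)/def2-SVP. As to where the saddle points stand along their paths, the transition state is early in both paths. Do the two paths part in the progress of their forming bonds? The two paths are about the same in the mean share of their change in bond order that the two forming bonds have made and the synchronicity, all at the transition state. Within the first path, the question is how C1-C9 and O7-C3 stand relative to each other at the saddle point. At the transition state of the substituted carbon at carbon path, O7-C3 and C1-C9 are about equally far along.

One last comparison sets the same two barriers beside each other with the energies of the geometry optimisation. The barrier in electronic energy above the separated molecules at B3LYP-D3(BJ)/def2-SVP in the gas phase on the substituted carbon at carbon path, 4.1 kcal/mol, is lower than that on the substituted carbon at oxygen path, 8.0 kcal/mol.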